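`C[S@@+:9]([CH2-:8])[CH2:2][CH2:7]CC#N`

Which number is the barrier of this step, when one saddle point can be quoted as several?

Start with the ring of five reacting atoms in which the bonds change: S9, C8, H7, C7 and C2, in the step `C[S@@+:9]([CH2-:8])[CH2:2][CH2:7]CC#N>>C[S:9][CH3:8].N#CC[CH:7]=[CH2:2]`. In the reactant, C8 carries the negative formal charge and S9 the positive one. S9 is bonded to C2, C2 to C7, and C7 holds H7 and the chain that ends in the cyano group. Reading across the arrow, H7-C8 forms, H7-C7 breaks and C2-S9 breaks, while C7-C2 rises to a double bond. The step drawn here, read from left to right, is an alpha',beta elimination of a free sulfonium ylide over five centres, the ylide carbon taking the beta hydrogen, giving an alkene and a sulfide.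

Two questions are open now. How high does the saddle point of that ring stand? And what does "high" mean here: which kind of energy, and counted from which point?

Let us fix a convention first: energies are given in electronic energy at ωB97M-V/def2-TZVP//B3LYP-D3(BJ)/def2-SVP in the gas phase, unless something else is named, and a barrier is counted from the reactant at its lowest located minimum. On that footing, the calculation finds an 18.1 kcal/mol barrier in electronic energy above the reactant at its lowest located minimum at ωB97M-V/def2-TZVP//B3LYP-D3(BJ)/def2-SVP in the gas phase.

Now walk from one kind of energy to the next. Zero-point energy comes first, and with it the step has a 15.9 kcal/mol barrier in electronic energy with zero-point energy above the reactant at its lowest located minimum at ωB97M-V/def2-TZVP//B3LYP-D3(BJ)/def2-SVP in the gas phase. Going from electronic energy to electronic energy with zero-point energy at B3LYP-D3(BJ)/def2-SVP in the gas phase lowers the barrier, counted from the reactant at its lowest located minimum, by 2.2 kcal/mol. Enthalpy is next, with a 15.4 kcal/mol barrier in enthalpy above the reactant at its lowest located minimum at ωB97M-V/def2-TZVP//B3LYP-D3(BJ)/def2-SVP in the gas phase. Going from electronic energy to enthalpy at B3LYP-D3(BJ)/def2-SVP in the gas phase lowers the barrier, counted from the reactant at its lowest located minimum, by 2.7 kcal/mol. Free energy in the harmonic treatment brings a 17.2 kcal/mol barrier in free energy (harmonic, 1 atm) above the reactant at its lowest located minimum at ωB97M-V/def2-TZVP//B3LYP-D3(BJ)/def2-SVP in the gas phase. Going from electronic energy to free energy (harmonic, 1 atm) at B3LYP-D3(BJ)/def2-SVP in the gas phase moves the barrier, counted from the reactant at its lowest located minimum, by 0.9 kcal/mol, which counts as about the same. Treating the low modes after Grimme yields a 16.6 kcal/mol barrier in free energy (low modes after Grimme, 1 atm) above the reactant at its lowest located minimum at ωB97M-V/def2-TZVP//B3LYP-D3(BJ)/def2-SVP in the gas phase. Going from electronic energy to free energy (low modes after Grimme, 1 atm) at B3LYP-D3(BJ)/def2-SVP in the gas phase lowers the barrier, counted from the reactant at its lowest located minimum, by 1.5 kcal/mol.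

One choice remains among the free energies. A standard state names the reference to which a free energy is tied, a fixed concentration for a dissolved species and a fixed pressure for a gas. With the other standard state, the harmonic treatment comes to a 17.2 kcal/mol barrier in free energy (harmonic, 1 M) above the reactant at its lowest located minimum at ωB97M-V/def2-TZVP//B3LYP-D3(BJ)/def2-SVP in the gas phase. The Grimme treatment, on that same standard state, comes to a 16.6 kcal/mol barrier in free energy (low modes after Grimme, 1 M) above the reactant at its lowest located minimum at ωB97M-V/def2-TZVP//B3LYP-D3(BJ)/def2-SVP in the gas phase.

From where is the climb counted? There is one reactant here, and every climb so far starts at the zero of our convention. The minimum at the reactant end of the path is a starting point of its own, and from it the step has a 13.8 kcal/mol barrier in electronic energy above the minimum at the reactant end of the path at ωB97M-V/def2-TZVP//B3LYP-D3(BJ)/def2-SVP in the gas phase.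

Where does the step lead? It ends in `CSC` and `C=CCC#N`. The step shows a reaction energy of -37.4 kcal/mol in electronic energy between the minima at the two ends of the path at B3LYP-D3(BJ)/def2-SVP in the gas phase. It also has a reaction energy of -33.9 kcal/mol in electronic energy between the minima at the two ends of the path at ωB97M-V/def2-TZVP//B3LYP-D3(BJ)/def2-SVP in the gas phase.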